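`CCOc1cc[c:3]([O:2][C:6](SC)=[S:4])cc1`

C3-S4 has to be made and C3-O2 has to be broken in `CCOc1cc[c:3]([O:2][C:6](SC)=[S:4])cc1>>CCOc1cc[c:3]([S:4][C:6](SC)=[O:2])cc1`. Those two bonds are where a chemist planning this step looks. As drawn, from left to right, this step is a 1,3 shift of an aryl group from oxygen to sulfur in O-aryl thiono compounds. The ring carbon C3 starts out bonded to O2, and O2 is bonded to C6. C6 carries S4 through a double bond and also holds a methylthio group. On the right of the arrow, C3 holds S4, and C6 carries O2 through a double bond, with the methylthio group still in place. In the same drawing O2-C6 rises to a double bond and C6-S4 drops to a single bond. The atoms C3, O2, C6 and S4 make a chain, and S4 stands at the other end of that chain from C3, yet it ends up bonded to C3. The six-membered ring carries an ethoxy group opposite C3. The ring's own bonds, the ethoxy group and the methylthio group are drawn alike on both sides of the arrow. One molecule goes in and one molecule comes out, with the same atoms on both sides.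

Now to the calculation. The level is B3LYP-D3(BJ)/def2-SVP in the gas phase, the energies are given in electronic energy and a barrier is counted from the minimum at the reactant end of the path, unless something else is named. Charges are IAO charges and bond orders are Wiberg bond orders in the IAO basis. The atoms to watch along the path are C3, O2 and S4, and the two bonds at C3 carry the story. Once 2% of the stretch of the path in which the bonds change lies behind, the electronic energy at B3LYP-D3(BJ)/def2-SVP in the gas phase has come to 17.7 kcal/mol above the minimum at the reactant end of the path; C3-S4 measures 2.61 Å (bond order 0.06), C3-O2 measures 1.48 Å (0.88).

Where on the path does the transition state lie? The transition state comes at 48% of the stretch of the path in which the bonds change. So what does it cost to carry the aryl group from O2 over to S4? The calculation finds a 42.4 kcal/mol barrier above the minimum at the reactant end of the path, in electronic energy at B3LYP-D3(BJ)/def2-SVP in the gas phase for that move. Beside it stands a 44.1 kcal/mol barrier above the minimum at the reactant end of the path, in electronic energy at ωB97M-V/def2-TZVP//B3LYP-D3(BJ)/def2-SVP in the gas phase. How far have the bond changes come at that saddle point? Judged by how far the bond changes have come at the transition state, 53% on average (under 40% early, over 60% late), the transition state is central; the per cent of the stretch says where it lies on the way, which is another measure. Along the path the bonds change in one stage.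

Back at C3, the two bonds to look at are C3-S4 and C3-O2. Once 73% of the stretch of the path in which the bonds change lies behind, the electronic energy at B3LYP-D3(BJ)/def2-SVP in the gas phase has come to 31.9 kcal/mol above the minimum at the reactant end of the path; C3-S4 measures 2.18 Å (bond order 0.82), C3-O2 measures 2.12 Å (0.11). From the point at 73% of that stretch the energy has 46.0 kcal/mol yet to fall to the minimum at the product end of the path. Overall the step has a -14.1 kcal/mol reaction energy between the minima at the two ends of the path, in electronic energy at B3LYP-D3(BJ)/def2-SVP in the gas phase.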